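The diene `[CH2:4]=[CH:7][C:6](=[CH2:3])F` carries one fluorine, on the inner carbon C6, with the methylene end C3 bonded next to it; the other inner carbon, C7, bears a hydrogen and is bonded to the methylene end C4. The dienophile `[CH2:9]=[C:2](CO)C(=O)OC` holds both its substituents, an ester group and a hydroxymethyl group, on C2, and its other alkene carbon, C9, is a bare methylene end. With the atoms labelled, these two molecules are `F[C:6]([CH:7]=[CH2:4])=[CH2:3]` and `COC(=O)[C:2](CO)=[CH2:9]`.

Two new bonds must join the molecules, and the ends can pair in two ways. Pairing C4 with C2 and C3 with C9 gives the para product `COC(=O)[C@@]1(CO)CC=C(F)CC1`, along `F[C:6]([CH:7]=[CH2:4])=[CH2:3].COC(=O)[C:2](CO)=[CH2:9]>>COC(=O)[C@@:2]1(CO)[CH2:4][CH:7]=[C:6](F)[CH2:3][CH2:9]1`. In this ring of six carbons, the fluorine-bearing C6 stands across from C2. Pairing C4 with C9 and C3 with C2 gives the meta skeleton, drawn as `COC(=O)[C@@:2]1(CO)[CH2:9][CH2:4][CH:7]=[C:6](F)[CH2:3]1` on the exo meta path and as `COC(=O)[C@:2]1(CO)[CH2:9][CH2:4][CH:7]=[C:6](F)[CH2:3]1` on the endo meta path. These drawings are mirror images, but each path gives both enantiomers. On all four paths C7-C6 rises to a double bond, while C4-C7, C6-C3 and C2-C9 each drop to a single bond. Each pairing comes in two forms, named endo and exo, and the reacting atoms form a ring of six atoms at every transition state.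

From these structures the forecaster reasoned that the lone pairs of the fluorine would enrich C3 more than C4. It reasoned that the ester group would leave C9 as the electron-poor end of the dienophile. The forecaster expected that joining C3 to C9 would be the good orbital match. The forecaster expected that both meta paths would lie above both para paths. The forecaster argued that the carbonyl of the ester group could interact with the developing diene orbitals on an endo path. The forecaster judged that each endo path would lie below its exo partner. The forecaster expected that the barriers would rise from the endo para path through the exo para path and the endo meta path to the exo meta path.

Unless something else is named, an energy here is an electronic energy at ωB97M-V/def2-TZVP on geometries from B3LYP-D3(BJ)/def2-SVP in the gas phase, and a barrier is counted from the separated molecules. On the ordering of the four paths, the blind forecast that the barriers would rise in the order the endo para path, the exo para path, the endo meta path and the exo meta path stays open: the calculation does not settle it: in rising order of the barrier in electronic energy above the separated molecules at ωB97M-V/def2-TZVP//B3LYP-D3(BJ)/def2-SVP in the gas phase: the exo para path, 18.9 kcal/mol, and the endo para path, 19.0 kcal/mol, and the endo meta path, 19.2 kcal/mol, and the exo meta path, 19.6 kcal/mol, about the same. The barrier in electronic energy above the separated molecules at ωB97M-V/def2-TZVP//B3LYP-D3(BJ)/def2-SVP in the gas phase of the exo para path and that of the endo para path lie 0.1 kcal/mol apart, which counts as about the same. The exo para path and the endo para path lie too close to name a winner. Across all four paths the calculation gives a range of 0.7 kcal/mol between the lowest and the highest value of the barrier in electronic energy above the separated molecules at ωB97M-V/def2-TZVP//B3LYP-D3(BJ)/def2-SVP in the gas phase in the series.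

What do the four saddle points look like? By bond order is meant the Wiberg bond order in the IAO basis, by charge the IAO charge, at B3LYP-D3(BJ)/def2-SVP. The optimised structure of the endo para path has lengths of 2.56 Å for C4-C2 and 2.06 Å for C3-C9 at the transition state of the endo para path. At the transition state of the endo para path, C3-C9 is further along than C4-C2. The exo para path shows lengths of 2.49 Å for C4-C2 and 2.10 Å for C3-C9 at the transition state of the exo para path. C3-C9 is further along than C4-C2 at the transition state of the exo para path. The other pairing appears on the exo meta path with lengths of 2.10 Å for C4-C9 and 2.49 Å for C3-C2 at the transition state of the exo meta path. At the transition state of the exo meta path, C3-C2 is less advanced than C4-C9. The endo meta path comes to lengths of 2.07 Å for C4-C9 and 2.51 Å for C3-C2 at the transition state of the endo meta path. C4-C9 is further along than C3-C2 at the transition state of the endo meta path. As for the position along the path, the transition state is early in all four paths.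

The two dienophile carbons can be compared through their charges. The endo para path has a charge of -0.09 e on C2 at the transition state of the endo para path and a charge of -0.23 e on C9. The exo para path has a charge of -0.09 e on C2 at the transition state of the exo para path and a charge of -0.23 e on C9. The exo meta path has a charge of -0.07 e on C2 at the transition state of the exo meta path and a charge of -0.25 e on C9. The endo meta path has a charge of -0.07 e on C2 at the transition state of the endo meta path and a charge of -0.25 e on C9.

For the products, in rising order of the reaction energy in electronic energy between the separate, relaxed molecules of the two sides at ωB97M-V/def2-TZVP//B3LYP-D3(BJ)/def2-SVP in the gas phase: the endo meta path, -47.6 kcal/mol, and the endo para path, -47.6 kcal/mol, and the exo meta path, -47.6 kcal/mol, and the exo para path, -47.6 kcal/mol, about the same.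

Each path also has a second barrier, taken on the same geometries with the method that produced them. The endo para path has a barrier of 10.2 kcal/mol in electronic energy above the separated molecules at B3LYP-D3(BJ)/def2-SVP in the gas phase on the endo para path. The exo para path has a barrier of 12.5 kcal/mol in electronic energy above the separated molecules at B3LYP-D3(BJ)/def2-SVP in the gas phase on the exo para path. The exo meta path has a barrier of 11.3 kcal/mol in electronic energy above the separated molecules at B3LYP-D3(BJ)/def2-SVP in the gas phase on the exo meta path. The endo meta path has a barrier of 10.4 kcal/mol in electronic energy above the separated molecules at B3LYP-D3(BJ)/def2-SVP in the gas phase on the endo meta path.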